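`COC/[CH:7]=[N+:3]1\CCC(=O)[N-:1]1.N#CC[N:6]=[CH2:4]`

Two bonds have to be made in this step, C7-N6 and N1-C4, and the whole change is drawn here: `COC/[CH:7]=[N+:3]1\CCC(=O)[N-:1]1.N#CC[N:6]=[CH2:4]>>COC[C@H:7]1[N:3]2CCC(=O)[N:1]2[CH2:4][N:6]1CC#N`. As drawn, from left to right, this step is a 1,3-dipolar cycloaddition of an azomethine imine to an imine.

Take the partners one at a time, as you would on the bench with the two bottles side by side. One partner, `COC/[CH:7]=[N+:3]1\CCC(=O)[N-:1]1`, is built on a five-membered ring that holds two neighbouring nitrogens and a carbonyl group. In that ring N3 is drawn with a plus sign, and N1, the nitrogen joined to the carbonyl carbon, with a minus sign. Outside the ring, N3 carries a double bond to C7, and C7 holds the methoxymethyl group. The other partner, `[CH2:4]=[N:6]CC#N`, is a small imine: C4 is a methylene end, double-bonded to N6, and N6 holds the cyanomethyl group. So C7 ends up joined to N6, and N1 ends up joined to C4. The product, `COC[C@@H:7]1[N:6](CC#N)[CH2:4][N:1]2C(=O)CC[N:3]12`, has a second five-membered ring, and it shares an edge with the old one. In that drawing C7 is a stereocentre, with its hydrogen, the methoxymethyl group, N3 and N6 around it. The cyano group and the ring carbonyl stand the same on both sides of the arrow.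

To track these bonds with numbers, note that the bond orders are of Wiberg's kind, in the IAO basis. Nothing comes apart in the drawing: C7-N3 drops to a single bond, and N6-C4 drops to a single bond as well. The transition state followed here is the exo one. Energies come next, and unless something else is named, barriers are counted from the complex of the two partners and given in electronic energy, in the gas phase, at B3LYP-D3(BJ)/def2-SVP.

The two distances to watch are C7-N6 and N1-C4: once 25% of the stretch of the path in which the bonds change lies behind, the electronic energy at B3LYP-D3(BJ)/def2-SVP in the gas phase has come to 8.7 kcal/mol above the complex of the two partners; C7-N6 measures 2.56 Å (bond order 0.07), N1-C4 measures 2.48 Å (0.11).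

Where does the transition state lie on that stretch? The transition state lies at 62% of the stretch of the path in which the bonds change. And what does it cost to get there? The climb comes out as a 16.7 kcal/mol barrier above the complex of the two partners, in electronic energy at B3LYP-D3(BJ)/def2-SVP in the gas phase. The same saddle point also comes out at a 17.7 kcal/mol barrier above the complex of the two partners, in electronic energy at ωB97M-V/def2-TZVP//B3LYP-D3(BJ)/def2-SVP in the gas phase.

How far have the two forming bonds got at that point? The two forming bonds have made 44% of their change in bond order at the transition state, on average: by that measure (under 40% early, over 60% late) it is central; where it lies on the way, in per cent of the stretch, is another measure. The path runs in one stage.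

Look once more at C7-N6 and N1-C4, the two links that close the new ring: once 98% of the stretch of the path in which the bonds change lies behind, the electronic energy at B3LYP-D3(BJ)/def2-SVP in the gas phase has come to 7.2 kcal/mol below the complex of the two partners; C7-N6 measures 1.55 Å (bond order 0.91), N1-C4 measures 1.50 Å (0.93).

The point at 98% of that stretch is not the path's end: its energy stands 10.1 kcal/mol above the minimum at the product end of the path. The step as drawn has a reaction energy that comes to -17.3 kcal/mol between the minima at the two ends of the path, in electronic energy at B3LYP-D3(BJ)/def2-SVP in the gas phase.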